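`COC(=O)[C:5](C)=[N+:2]=[N-:7].CCCC[C:6]#[CH:1]`

Which carbon of the triple bond in `CCCC[C:6]#[CH:1]` ends up bonded to C5 of `COC(=O)[C:5](C)=[N+:2]=[N-:7]`? You can read the choice straight off the labels. C5 carries a methyl group and the ester group, and it is joined to N2, which is joined in turn to the terminal nitrogen N7. In the alkyne, C6 bears the butyl chain and C1 bears the hydrogen. The two reacting ends of the first molecule are C5 and N7, and the two of the second are C6 and C1. There are two ways to pair them.

Here is the substituted carbon at carbon path: `COC(=O)[C:5](C)=[N+:2]=[N-:7].CCCC[C:6]#[CH:1]>>CCCC[C:6]1=[CH:1][N:7]=[N:2][C@:5]1(C)C(=O)OC`. On this path C5-C6 forms and N7-C1 forms, and you arrive at `CCCCC1=CN=N[C@]1(C)C(=O)OC`. Now the substituted carbon at nitrogen path: `COC(=O)[C:5](C)=[N+:2]=[N-:7].CCCC[C:6]#[CH:1]>>CCCC[C:6]1=[CH:1][C@@:5](C)(C(=O)OC)[N:2]=[N:7]1`. Here the partners swap: C5-C1 forms and N7-C6 forms, and you arrive at `CCCC[C:6]1=[CH:1][C@@:5](C)(C(=O)OC)[N:2]=[N:7]1`. Each path makes two new bonds, and in each product C5-N2 is a single bond and C6-C1 is a double bond. The name of each path tells you where the butyl-bearing carbon C6 lands.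

What do you need to ask? How far have the new bonds come at each transition state? How high is each barrier? Does anything set the two transition states apart?

Begin with the bonds. Charges are IAO charges and bond orders are Wiberg bond orders in the IAO basis, at B3LYP-D3(BJ)/def2-SVP. At each transition state the reacting atoms form a ring of five atoms, and each is s-trans, with the oxygen of the non-reacting carbonyl group on the side of its bond to C5 away from the double bond C5-N2. Take the substituted carbon at carbon path: C5-C6 has made 28% of its change in bond order at the transition state of the substituted carbon at carbon path, and N7-C1 has made 29% of its change in bond order. Turn to the substituted carbon at nitrogen path: C5-C1 has made 31% of its change in bond order at the transition state of the substituted carbon at nitrogen path, and N7-C6 has made 26% of its change in bond order.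

How high are the barriers? Unless something else is named, barriers are counted from the separated molecules and given in electronic energy, in the gas phase, at ωB97M-V/def2-TZVP//B3LYP-D3(BJ)/def2-SVP. The calculation has it that the barrier in electronic energy above the separated molecules at ωB97M-V/def2-TZVP//B3LYP-D3(BJ)/def2-SVP in the gas phase on the substituted carbon at nitrogen path, 17.2 kcal/mol, and that on the substituted carbon at carbon path, 17.9 kcal/mol, are about the same. How wide is the gap? The barrier in electronic energy above the separated molecules at ωB97M-V/def2-TZVP//B3LYP-D3(BJ)/def2-SVP in the gas phase of the substituted carbon at carbon path and that of the substituted carbon at nitrogen path lie 0.7 kcal/mol apart, which counts as about the same. And the verdict? The substituted carbon at nitrogen path and the substituted carbon at carbon path lie too close to name a winner. What about the two products? The reaction energy in electronic energy between the separate, relaxed molecules of the two sides at ωB97M-V/def2-TZVP//B3LYP-D3(BJ)/def2-SVP in the gas phase on the substituted carbon at nitrogen path, -50.3 kcal/mol, and that on the substituted carbon at carbon path, -49.7 kcal/mol, are about the same.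

Now look inside the transition states, one question at a time. What charge does C5 carry, the atom that finds a new carbon partner on each path? The charge on C5 at the transition state of the substituted carbon at nitrogen path, 0.00 e, and that at the transition state of the substituted carbon at carbon path, -0.02 e, are about the same. And N7? The substituted carbon at carbon path shows a charge of -0.06 e on N7 at the transition state of the substituted carbon at carbon path, and the substituted carbon at nitrogen path shows a charge of -0.08 e on N7 at the transition state of the substituted carbon at nitrogen path. Are the two new bonds of the substituted carbon at carbon path in balance? N7-C1 and C5-C6 are about equally far along at the transition state of the substituted carbon at carbon path. Where do the transition states stand on their paths? In the calculation, the transition state is early in both paths. One more pair of barriers comes from the method used for the geometries: the barrier in electronic energy above the separated molecules at B3LYP-D3(BJ)/def2-SVP in the gas phase on the substituted carbon at nitrogen path, 13.1 kcal/mol, and that on the substituted carbon at carbon path, 13.0 kcal/mol, are about the same.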